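Two bonds have to be made between `C/[N+:6]([CH2-:2])=[CH:5]\[C:7](C)=O` and `C/[CH:3]=[CH:4]\CC#N`, each running from C2 or C5 on the one side to C3 or C4 on the other, and in the same step C3-C4 and C5-N6 each drop to a single bond. The drawing shows no bond that breaks outright. What, then, can differ between one path and another? The pairing can: C2 may go to C4 and C5 to C3, or C2 may go to C3 and C5 to C4. Written out whole, one of these reads `C/[N+:6]([CH2-:2])=[CH:5]\[C:7](C)=O.C/[CH:3]=[CH:4]\CC#N>>C[N:6]1[CH2:2][C@@H:4](CC#N)[C@@H:3](C)[C@@H:5]1[C:7](C)=O`.

Path 2 and path 1 make C5-C3 and C2-C4, and their products are `C[C:7](=O)[C@H:5]1[C@H:3](C)[C@H:4](CC#N)[CH2:2][N:6]1C` and `C[C:7](=O)[C@@H:5]1[C@H:3](C)[C@H:4](CC#N)[CH2:2][N:6]1C`. Path 4 and path 3 make C5-C4 and C2-C3, and they end in `CC(=O)[C@H]1[C@H](CC#N)[C@H](C)CN1C` and `CC(=O)[C@H]1[C@@H](CC#N)[C@@H](C)CN1C`. Each pairing also comes in two shapes of transition state: path 2 and path 4 are exo, path 3 and path 1 endo, with the methyl group as the reference. A sceptic wants several things settled here. How far have the forming bonds come at each transition state? How even is their progress? How high is each barrier? And can the four barriers be told apart at all?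

The progress of a bond needs a convention, and it is this: bond orders are Wiberg bond orders in the IAO basis and charges are IAO charges, at B3LYP-D3(BJ)/def2-SVP. On path 2, the two forming bonds have made 31% of their change in bond order on average at the transition state of path 2, and the same structure has a synchronicity of 0.88 at the transition state of path 2. Path 4 brings the other pairing: the two forming bonds have made 30% of their change in bond order on average at the transition state of path 4, beside a synchronicity of 0.80 at the transition state of path 4. Path 3 keeps the pairing of path 4 in the endo shape: the two forming bonds have made 31% of their change in bond order on average at the transition state of path 3, beside a synchronicity of 0.79 at the transition state of path 3. Path 1 is endo as well and makes C5-C3 and C2-C4: the two forming bonds have made 32% of their change in bond order on average at the transition state of path 1, beside a synchronicity of 0.84 at the transition state of path 1. Are these transition states early or late? The transition state is early in all four paths.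

And the alkene carbons at these saddle points, one path from each pairing? Path 2 shows C3 with a charge of -0.14 e at the transition state of path 2 and C4 with a charge of -0.18 e. Path 4 shows C3 with a charge of -0.14 e at the transition state of path 4 and C4 with a charge of -0.17 e.

What is still open is the height of each barrier, and for that the ground must be fixed: unless something else is named, an energy here is an electronic energy at ωB97M-V/def2-TZVP on geometries from B3LYP-D3(BJ)/def2-SVP in the gas phase and a barrier is counted from the separated molecules. Path 2 has a barrier of 3.6 kcal/mol in electronic energy above the separated molecules at ωB97M-V/def2-TZVP//B3LYP-D3(BJ)/def2-SVP in the gas phase on path 2. Path 4 has a barrier of 2.3 kcal/mol in electronic energy above the separated molecules at ωB97M-V/def2-TZVP//B3LYP-D3(BJ)/def2-SVP in the gas phase on path 4. Path 3 shows a barrier of 4.0 kcal/mol in electronic energy above the separated molecules at ωB97M-V/def2-TZVP//B3LYP-D3(BJ)/def2-SVP in the gas phase on path 3. Path 1 comes to a barrier of 3.3 kcal/mol in electronic energy above the separated molecules at ωB97M-V/def2-TZVP//B3LYP-D3(BJ)/def2-SVP in the gas phase on path 1.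

Do path 4 and path 1 stand apart? The barrier in electronic energy above the separated molecules at ωB97M-V/def2-TZVP//B3LYP-D3(BJ)/def2-SVP in the gas phase of path 1 and that of path 4 lie 0.9 kcal/mol apart, which counts as about the same. Path 4 and path 1 lie too close to name a winner.

What of the other two, set beside path 4? Going from path 4 to path 2 raises the barrier in electronic energy above the separated molecules at ωB97M-V/def2-TZVP//B3LYP-D3(BJ)/def2-SVP in the gas phase by 1.3 kcal/mol, from 2.3 kcal/mol to 3.6 kcal/mol. Going from path 4 to path 3 raises the barrier in electronic energy above the separated molecules at ωB97M-V/def2-TZVP//B3LYP-D3(BJ)/def2-SVP in the gas phase by 1.7 kcal/mol, from 2.3 kcal/mol to 4.0 kcal/mol. Across all four, the calculation has a range of 1.7 kcal/mol between the lowest and the highest value of the barrier in electronic energy above the separated molecules at ωB97M-V/def2-TZVP//B3LYP-D3(BJ)/def2-SVP in the gas phase in the series. Two pairs are left to check. The barrier in electronic energy above the separated molecules at ωB97M-V/def2-TZVP//B3LYP-D3(BJ)/def2-SVP in the gas phase on path 1, 3.3 kcal/mol, and that on path 2, 3.6 kcal/mol, are about the same. The barrier in electronic energy above the separated molecules at ωB97M-V/def2-TZVP//B3LYP-D3(BJ)/def2-SVP in the gas phase on path 3, 4.0 kcal/mol, and that on path 1, 3.3 kcal/mol, are about the same.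

One last question concerns the finished products: how do the four reaction energies stand? In rising order of the reaction energy in electronic energy between the separate, relaxed molecules of the two sides at ωB97M-V/def2-TZVP//B3LYP-D3(BJ)/def2-SVP in the gas phase: path 4, -62.5 kcal/mol; path 1, -61.1 kcal/mol, and path 2, -60.9 kcal/mol, and path 3, -60.9 kcal/mol, about the same.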